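`C[C:9]#[N+:7][C-:1](C)[C:2](C)=[O:5]>>C[c:9]1[n:7][c:1](C)[c:2](C)[o:5]1`

`CC(C)(C)[C-:1]([N+:7]#[C:9]C)[C:2](C)=[O:5]>>CC(C)(C)[c:1]1[n:7][c:9](C)[o:5][c:2]1C`

Taken from left to right as drawn, each of the two reactions is a ring closure of a C-acyl nitrile ylide to an oxazole.

In both the methyl member and the tert-butyl member, the same five atoms form the reacting chain, C9, N7, C1, C2 and O5 in that sequence, and the same bonds change. The left-hand side of each reaction is an open chain: C9 is triple-bonded to N7, N7 carries a formal positive charge, C1 carries a formal negative charge, and C2 is a carbonyl carbon double-bonded to O5. The right-hand side of each is a five-membered oxazole ring built from these atoms, with no formal charges. The new bond is C9-O5, which closes the ring. No bond breaks. In the ring written with localised bonds, C2-O5 drops to a single bond, C1-C2 rises to a double bond, and C9-N7 drops from a triple to a double bond. The one group that is changed stands on C1 on both sides: a methyl group in the methyl member, a tert-butyl group in the tert-butyl member. C1 is an end of C1-C2 and is no end of C9-O5; its neighbours C2 and N7 are bonded to O5 and C9.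

Neither the level nor the medium changes: each number is a reaction energy at B3LYP-D3(BJ)/def2-SVP in the gas phase; lower means further towards the negative; at 1.0 kcal/mol or less apart, two reaction energies are too close to call; reactants and products keep the structures optimised at B3LYP-D3(BJ)/def2-SVP, where their harmonic frequencies are computed as well; for both members the reaction energy is taken between the reactant and the product, each at its lowest located minimum, right-hand side less left-hand side; zero-point correction means adding, for each molecule, the energy that its harmonic vibrations keep at absolute zero.

For the reaction energy in electronic energy the calculation returns -44.0 kcal/mol for the methyl member and -40.5 kcal/mol for the tert-butyl member, so that the methyl member lies 3.5 kcal/mol lower.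

In the zero-point-corrected energy the reaction energy of the methyl member is -41.5 kcal/mol and that of the tert-butyl member -38.3 kcal/mol; the two differ by 3.2 kcal/mol, with the methyl member the lower.

The tert-butyl member's reaction energy less the methyl member's equals the energy of an exchange on paper, in which the tert-butyl member's reaction runs forwards and the methyl member's backwards.

The methyl member's reaction energy shifts by +2.5 kcal/mol between electronic energy and the zero-point-corrected energy; the tert-butyl member's shifts by +2.2 kcal/mol; that takes the difference from +3.5 kcal/mol to +3.2 kcal/mol: a change of 0.3 kcal/mol.

The count for this class covers 40 pairs built from 41 reactions: the median shift of a reaction energy is 2.4 kcal/mol in size, the median change of a difference 0.1 kcal/mol; eight in ten differences change by 0.2 kcal/mol or less; for the 29 pairs that can be ranked in electronic energy, the ranking in the zero-point-corrected energy is the same in 29, reversed in none and too close to call in none; this pair is one of the pairs counted for the class.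

If a further pair from the class is to be judged, estimate the difference in the zero-point-corrected energy by the one in electronic energy; eight times out of ten the two lie within 0.2 kcal/mol; in 29 of the 29 ranked pairs the lower member stays the same; for a single reaction energy the median shift is 2.4 kcal/mol: at least twice a difference's 0.1 kcal/mol; the accuracy of the harmonic treatment is not what these counts test.

For this pair the rule is off by 0.3 kcal/mol, a miss outside the 0.2 kcal/mol that covers eight pairs in ten; the methyl member stays the lower member, in electronic energy and in the zero-point-corrected energy.

How often such an estimate holds was counted on some computed cases of the class; for further cases it may hold less often.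

With the geometries unchanged, a better level, ωB97M-V/def2-TZVP, gives electronic reaction energies of -52.3 kcal/mol for the methyl member and -49.4 kcal/mol for the tert-butyl member.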